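Read with its atom labels, the reaction `C[C:7]1=[N+:2]([O-:6])CCC1.C[C:9]#[C:5]c1ncco1>>C[C@:7]12CCC[N:2]1[O:6][C:9](C)=[C:5]2c1ncco1` asks for two new bonds, C7-C5 and O6-C9, and breaks none outright. The reactant `C[C:7]1=[N+:2]([O-:6])CCC1` is a five-membered ring of N2, C7 and three methylene carbons. C7 carries a methyl group and is doubly bonded to N2. N2 bears the formal positive charge and is bonded to O6, which bears the formal negative charge. The reactant `C[C:9]#[C:5]c1ncco1` holds the triple bond C5-C9: C9 carries a methyl group, and C5 carries a five-membered ring with one oxygen and one nitrogen, attached through the carbon between those two atoms.

In the product `C[C@:7]12CCC[N:2]1[O:6][C:9](C)=[C:5]2c1ncco1` a new five-membered ring runs through C7, N2, O6, C9 and C5. C5 is bonded to C7 and to C9 and keeps its ring; C9 is bonded to C5 and to O6 and keeps its methyl group. C7-N2 drops to a single bond, and C5-C9, a triple bond in the reactant, is a double bond in the product. N2-O6 is drawn as a single bond on both sides. The formal charges on N2 and O6 are absent from the product.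

The step drawn here, read from left to right, is a 1,3-dipolar cycloaddition of a nitrone to an alkyne.

Energies and bond orders enter now. Unless something else is named, barriers are counted from the complex of the two partners and given in electronic energy, in the gas phase, at B3LYP-D3(BJ)/def2-SVP. Throughout, bond orders are Wiberg bond orders in the IAO basis.

The atoms to watch along the path are C7 with C5, and O6 with C9. 1% into the stretch of the path in which the bonds change, the electronic energy at B3LYP-D3(BJ)/def2-SVP in the gas phase stands at 8.4 kcal/mol above the complex of the two partners; C7-C5 is 2.76 Å long (bond order 0.04), O6-C9 is 2.49 Å long (0.07).

Where does the transition state lie? The transition state lies at 44% of the stretch of the path in which the bonds change.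

How high is that saddle point? The calculation finds a 16.4 kcal/mol barrier at B3LYP-D3(BJ)/def2-SVP in the gas phase, in electronic energy, above the complex of the two partners. Beside it stands a 17.9 kcal/mol barrier at ωB97M-V/def2-TZVP//B3LYP-D3(BJ)/def2-SVP in the gas phase, in electronic energy, above the complex of the two partners.

How far have the bond changes come there? Judged by how far the bond changes have come at the transition state, 30% on average (under 40% early, over 60% late), the transition state is early; the per cent of the stretch says where it lies on the way, which is another measure. The path has a single stage.

C7-C5 and O6-C9 are again the bonds to look at. 97% into the stretch of the path in which the bonds change, the electronic energy at B3LYP-D3(BJ)/def2-SVP in the gas phase stands at 23.9 kcal/mol below the complex of the two partners; C7-C5 is 1.64 Å long (bond order 0.91), O6-C9 is 1.39 Å long (1.04).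

The path goes on beyond the point at 97% of that stretch: the energy there is still 15.9 kcal/mol above the minimum at the product end of the path. The step comes with a reaction energy of -39.8 kcal/mol at B3LYP-D3(BJ)/def2-SVP in the gas phase, in electronic energy, between the minima at the two ends of the path.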